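The 4-fluorophenyl member: `Fc1ccc([C@H:2]2[CH:3]=[CH:6][S:1]2)cc1>>Fc1ccc(/[CH:2]=[CH:3]/[CH:6]=[S:1])cc1`. The cyclopentyl member: `C1CCC([C@@H:2]2[CH:3]=[CH:6][S:1]2)C1>>C1CCC(/[CH:2]=[CH:3]/[CH:6]=[S:1])C1`. Taken from left to right as drawn, each of the two reactions is a four-electron ring opening of a 2H-thiete.

One group is all that separates the two structures: a 4-fluorophenyl group in the 4-fluorophenyl member, a cyclopentyl group in the cyclopentyl member. On the left-hand side of each reaction stands a four-membered ring of one sulfur and three carbons. Its atoms run S1, C2, C3, C6 and back to S1, with the double bond between C3 and C6. On the right-hand side stands an open chain of those atoms, with a carbon-sulfur double bond at one end. In both reactions S1-C2 breaks, and the ring is gone with it. C3-C2 rises to a double bond, S1-C6 rises to a double bond, and C6-C3 drops to a single bond. The changed group sits directly on C2, an atom whose bonds change, on both sides of each reaction. On the right-hand side, C2 is the chain carbon at the end opposite S1. The 4-fluorophenyl group is joined to C2 through a carbon of its benzene ring, with the fluorine across that ring from the join; the cyclopentyl group is joined through a carbon of its saturated ring.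

The level B3LYP-D3(BJ)/def2-SVP and the gas phase are common to the four reaction energies; for both members the reaction energy is taken between the reactant and the product, each at its lowest located minimum, right-hand side less left-hand side; the structures of reactants and products were optimised once, at B3LYP-D3(BJ)/def2-SVP, and their harmonic frequencies come from that level too; lower means more negative or less positive, and a lower member is named only where the two differ by more than 1.0 kcal/mol; free energy is meant at 298.15 K, with each molecule as an ideal gas at 1 atm. The 4-fluorophenyl member has a reaction energy of -14.7 kcal/mol in electronic energy, the cyclopentyl member one of -9.2 kcal/mol: the 4-fluorophenyl member is lower in reaction energy by 5.5 kcal/mol. The reaction energies in free energy are -15.1 kcal/mol (the 4-fluorophenyl member) and -12.1 kcal/mol (the cyclopentyl member); the two differ by 3.0 kcal/mol, with the 4-fluorophenyl member the lower. On paper, the cyclopentyl member's reaction forwards and the 4-fluorophenyl member's backwards add up to an exchange, whose energy is the cyclopentyl member's reaction energy less the 4-fluorophenyl member's. The step from electronic energy to free energy changes the reaction energy of the 4-fluorophenyl member by -0.4 kcal/mol and that of the cyclopentyl member by -2.9 kcal/mol; the difference reads +5.5 kcal/mol in electronic energy and +3.0 kcal/mol in free energy and so changes by 2.5 kcal/mol. For this class the count runs over 87 pairs, which draw on 82 reactions: this change of the kind of energy shifts a reaction energy by 0.7 kcal/mol and the difference within a pair by 0.3 kcal/mol, median sizes; in eight pairs out of ten the difference changes by at most 0.7 kcal/mol; of 64 pairs with a lower member in electronic energy, that member is still the lower in free energy in 63, the other one in none, and the call is too close in 1; this pair is one of the pairs counted for the class. If a further pair from the class is to be judged, take the difference as it stands in electronic energy and use that value in free energy: eight pairs out of ten stay within 0.7 kcal/mol; in 63 of the 64 ranked pairs the lower member stays the same; one reaction energy alone shifts by 0.7 kcal/mol in the median, at least double the 0.3 kcal/mol of a difference; whether the harmonic treatment is right in itself, these counts do not say. Carried over unchanged, this pair's difference would be off by 2.5 kcal/mol, outside the 0.7 kcal/mol allowed; the ranking is the same both times: the 4-fluorophenyl member lies lower in electronic energy and in free energy.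

How often such an estimate holds was counted on some computed cases of the class; for further cases it may hold less often.

On the same geometries the more reliable ωB97M-V/def2-TZVP gives electronic reaction energies of -7.1 kcal/mol for the 4-fluorophenyl member and -3.8 kcal/mol for the cyclopentyl member. In free energy, by the same corrections as above, they become -7.5 kcal/mol for the 4-fluorophenyl member and -6.7 kcal/mol for the cyclopentyl member, so there the two reaction energies are too close to rank.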